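What happens to the atoms in `C[S@:6](=[O:1])[CH2:5][CH2:8]C(F)(F)F>>C[S:6][OH:1].FC(F)(F)[CH:8]=[CH2:5]`?

As drawn, from left to right, this step is a sulfoxide syn elimination.

H8-O1 has to form, H8-C8 and C5-S6 have to break, C8-C5 rises to a double bond, and S6-O1 drops to a single bond. That is the whole list of changes, and it touches five atoms: O1, S6, C5, C8 and H8.

Now look at what each of those atoms carries in the reactant. S6 is the centre of the sulfoxide. It bears a methyl group, the doubly bonded oxygen O1 and the methylene carbon C5, and the structure is drawn with a defined configuration at S6. C5 is a plain methylene that links S6 to C8. C8 is a second methylene, and it bears the trifluoromethyl group and two hydrogens, of which H8 is the one that moves. The chain from S6 through C5 to C8 has no branch other than that trifluoromethyl group. O1 and H8 share no bond in the reactant, and no atom carries a formal charge as drawn. The methyl group on S6 and the trifluoromethyl group on C8 take part in none of the bonds that change.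

The left side is one molecule and the right side is two, a sulfur part and a carbon part. The sulfur part is now a sulfenic acid: S6 bears the methyl group and O1, and O1 bears the former H8. The sulfur-oxygen bond is drawn double in the reactant and single in this product. The carbon part is an alkene: C5 is a methylene end, doubly bonded to C8, and C8 bears the trifluoromethyl group and one hydrogen.

Counted from the reactant at its lowest located minimum; in this class one molecule passes through the saddle point; all at B3LYP-D3(BJ)/def2-SVP, geometries and harmonic frequencies too, as an ideal gas at 298.15 K and 1 atm.

From electronic to Gibbs free energy a barrier adds three changes: zero-point energy, thermal enthalpy, and entropy times minus the temperature.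

A correction of -3.8 kcal/mol leads from 22.9 kcal/mol in electronic energy to 19.1 kcal/mol in free energy.

In the 66 reactions counted for this class the median correction is -4.0 kcal/mol, four in five from -4.8 kcal/mol to -3.1 kcal/mol; here it lies inside that range.

A margin of 0.9 kcal/mol around the electronic barrier less 4.0 kcal/mol took in at least four in five of these reactions: keep it for a further reaction.

What the median correction gives here, 18.9 kcal/mol, misses the computed 19.1 kcal/mol by 0.2 kcal/mol: inside the margin. Oxidised sulfur needs a larger basis than def2-SVP. B3LYP-D3(BJ)/def2-SVP puts this step's electronic barrier too low: on the same geometries ωB97M-V/def2-TZVP gives 33.9 kcal/mol.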